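How high is the climb in `C[Se@@:2](=[O:8])[CH2:6][CH2:1]c1ncco1>>C[Se:2][OH:8].c1coc([CH:1]=[CH2:6])n1`, and what does its transition state look like?

Seeing only the structures, one would begin with the oxygen O8 on selenium, and that oxygen should serve as the base. It should reach over to pluck H1 from C1 while C6-Se2 lets go. The forecaster reasoned that no outside reagent would be needed. It thought that the oxygen would be both the base and the partner of the leaving group.

As drawn, from left to right, this step is a selenoxide syn elimination.

Let us read the drawing atom by atom before going on. Se2 carries a methyl group, the double-bonded O8 and C6. C6 is joined to C1, and C1 carries H1 and the oxazole ring. Along the step H1-O8 forms, H1-C1 breaks and C6-Se2 breaks. C1-C6 rises to a double bond, and Se2-O8 drops to a single bond. The products are `C[Se:2][OH:8]` and `[CH2:6]=[CH:1]c1ncco1`. The reacting atoms Se2, O8, H1, C1 and C6 form a ring of five atoms at the transition state.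

Now, what about the climb? The forecaster reasoned that the oxazole on C1 would make H1 easier to remove. It argued that the growing double bond between C1 and C6 would be conjugated with that ring. It also expected partial negative character on C1 to spread into the ring. The forecaster concluded that this conjugation should pull the barrier down.

And the geometry? The forecaster pictured C6-Se2 stretched yet still intact, since selenium should hold on reasonably well. H1 should sit between C1 and O8, with H1-O8 still longer than a settled hydroxyl bond. The forecaster judged that both events would be part way along, and it concluded that the transition state would be central.

With those thoughts laid out, we can go to the calculation, one bond at a time.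

Take the carbon-selenium bond. The optimised structures have C6-Se2 measuring 2.02 Å at the reactant end of the path and C6-Se2 measuring 2.31 Å at the transition state. The forecast of 2.30 Å for C6-Se2 was 0.01 Å too short, which counts as a hit.

The bond that breaks at the hydrogen comes next. The computed path passes from H1-C1 measuring 1.10 Å at the reactant end of the path to H1-C1 measuring 1.37 Å at the transition state.

Then comes the new bond on oxygen. The path shows H1-O8 measuring 0.97 Å at the product end of the path and H1-O8 measuring 1.26 Å at the transition state. The forecast of 1.35 Å for H1-O8 was 0.09 Å too long, which counts as a hit.

Lengths alone leave open how far each bond has come, so we need one more measure. Here by bond order is meant the Wiberg bond order in the IAO basis, by charge the IAO charge, at B3LYP-D3(BJ)/def2-SVP. The computed structure carries a bond order of 0.44 for H1-C1 at the transition state, a bond order of 0.43 for H1-O8 and a bond order of 0.58 for C6-Se2. Beside these stand a bond order of 1.25 for C1-C6 and a bond order of 1.08 for Se2-O8. As for progress, H1-O8 has made 50% of its change in bond order, and H1-C1 has made 52% of its change in bond order. C6-Se2 has made 30% of its change in bond order, and the three forming and breaking bonds have made 44% of their change in bond order on average. The blind forecast that the transition state would be central holds: the transition state is central. Along the path the bonds change in one stage, and along the path H1-C1 and H1-O8 change together. At the transition state, C6-Se2 is less advanced than H1-O8.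

The two ends of the old selenium-oxygen bond deserve a look as well. The atom Se2 has a charge of 1.10 e on Se2 at the reactant end of the path and a charge of 0.82 e on Se2 at the transition state. The atom O8 has a charge of -0.88 e on O8 at the reactant end of the path and a charge of -0.71 e on O8 at the transition state.

That leaves the energy, which is what you asked about at the start. Barriers are counted from the minimum at the reactant end of the path; unless something else is named they are given in electronic energy, in the gas phase, at ωB97M-V/def2-TZVP//B3LYP-D3(BJ)/def2-SVP. The whole step comes to a -2.3 kcal/mol reaction energy in electronic energy between the minima at the two ends of the path at ωB97M-V/def2-TZVP//B3LYP-D3(BJ)/def2-SVP in the gas phase. The climb comes out as a barrier of 21.7 kcal/mol in electronic energy above the minimum at the reactant end of the path at ωB97M-V/def2-TZVP//B3LYP-D3(BJ)/def2-SVP in the gas phase. The blind forecast of 18.0 kcal/mol for the barrier in electronic energy above the minimum at the reactant end of the path at ωB97M-V/def2-TZVP//B3LYP-D3(BJ)/def2-SVP in the gas phase was 3.7 kcal/mol too low.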